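`Fc1ccc(C[C:8]#[CH:3])cc1.C[B:7](C)[Cl:6]`

Does boron reach C3 at the same moment that chlorine reaches C8? The step as drawn: `Fc1ccc(C[C:8]#[CH:3])cc1.C[B:7](C)[Cl:6]>>C[B:7](C)/[CH:3]=[C:8](/Cc1ccc(F)cc1)[Cl:6]`. The step drawn here, read from left to right, is a haloboration of an alkyne, boron and the halogen adding to one side over four centres. Partner A is `[CH:3]#[C:8]Cc1ccc(F)cc1`, which bears C3 and C8, and partner B is `C[B:7](C)[Cl:6]`, which bears Cl6 and B7.

Start with the structures. C3 is the terminal alkyne carbon and still carries its hydrogen. C8 carries a methylene group linked to a fluorinated benzene ring. B7 carries two methyl groups and Cl6. Reading across the arrow, C3-B7 forms, C8-Cl6 forms and B7-Cl6 breaks, while C3-C8 is drawn triple on the left and double on the right. Chlorine has to pass from B7 to C8 in the same step, so all three changes share one saddle point. Open points for these notes: how stretched is B7-Cl6 at that saddle point, how much of C8-Cl6 exists there, and which partner gives electrons?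

The saddle point, with a single imaginary frequency of 294i cm-1, has C3-B7 at 1.70 Å and C8-Cl6 at 2.49 Å and B7-Cl6 at 2.02 Å at the transition state. For scale, the product end of the path has C3-B7 measuring 1.56 Å at the product end of the path and C8-Cl6 measuring 1.76 Å, and the reactant end has B7-Cl6 measuring 1.80 Å at the reactant end of the path.

How far has each bond come? Charges are IAO charges and bond orders are Wiberg bond orders in the IAO basis, at B3LYP-D3(BJ)/def2-SVP. C3-B7 stands at 62% of its change in bond order at the transition state, C8-Cl6 stands at 20% of its change in bond order, and B7-Cl6 stands at 39% of its change in bond order. At the transition state, C3-B7 is further along than C8-Cl6, because the bond order of C3-B7 at the transition state, 0.66, is larger than that of C8-Cl6, 0.21. At the transition state, C8-Cl6 is less advanced than B7-Cl6. The transition state is central. Worth keeping for later: in the motion across the saddle point, C8-Cl6 makes up 67% of the stretching of the three forming and breaking bonds in the imaginary mode.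

Now the electrons. Across the frontier orbitals, the gap from the HOMO of partner A to the LUMO of partner B at B3LYP-D3(BJ)/def2-SVP, 6.0 eV, is smaller than the gap from the HOMO of partner B to the LUMO of partner A at B3LYP-D3(BJ)/def2-SVP, 7.2 eV. The calculation has -0.01 e on C8 at the reactant end of the path and 0.20 e on C8 at the transition state. Chlorine carries -0.12 e on Cl6 at the reactant end of the path and -0.27 e on Cl6 at the transition state.

How high is the barrier? Unless the sentence names something else, read every energy as free energy (low modes after Grimme, 1 M) at ωB97M-V/def2-TZVP on geometries from B3LYP-D3(BJ)/def2-SVP in the gas phase and every barrier as measured from the separated molecules. The climb comes out as a barrier of 27.7 kcal/mol at ωB97M-V/def2-TZVP//B3LYP-D3(BJ)/def2-SVP in the gas phase, in free energy (low modes after Grimme, 1 M), above the separated molecules.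

What does it cost, in electronic energy, to bend each partner into shape? The electronic distortion energy of partner A at B3LYP-D3(BJ)/def2-SVP in the gas phase, 16.8 kcal/mol, is smaller than that of partner B, 27.5 kcal/mol. The 16.8 kcal/mol of electronic energy to distort partner A, the 27.5 kcal/mol of electronic energy to distort partner B and the electronic interaction energy of -33.4 kcal/mol between them add up to the barrier of 10.9 kcal/mol in electronic energy above the separated molecules at B3LYP-D3(BJ)/def2-SVP in the gas phase.

Where does the step end? The calculation closes it with a reaction energy of 0.4 kcal/mol at ωB97M-V/def2-TZVP//B3LYP-D3(BJ)/def2-SVP in the gas phase, in free energy (low modes after Grimme, 1 M), between the separate, relaxed molecules of the two sides.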